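The bonds to be made and broken stand in `COC(=O)COC(=O)[N:1]=[S@@:6](C)[CH2:9][CH3:2]>>[CH2:2]=[CH2:9].COC(=O)COC(=O)[NH:1][S:6]C`: H2-N1 forms, while H2-C2 and C9-S6 break.

The step drawn here, read from left to right, is a syn elimination of a sulfilimine over five centres, the nitrogen taking the beta hydrogen, giving an alkene and a sulfenamide.

What is the reactant? It is a sulfilimine whose sulfur, S6, is drawn as a stereocentre. S6 holds a methyl group, an ethyl group through C9, and a double bond to N1. N1 carries the carbonyl carbon of a carbamate, and the carbamate oxygen leads through a methylene group to a methyl ester.

Where does the hydrogen start and end? H2 sits on C2, the methyl end of the ethyl group, and passes to N1. C9, the methylene carbon of that group, leaves S6.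

What do the two products look like? One is ethene, in which C2-C9 rises to a double bond. The other is the sulfenamide: N1 now holds the former H2, the carbonyl carbon and S6 by single bonds, and S6 holds N1 and its methyl group.

No structure was relaxed in a solvent model: each such model acts on the gas-phase geometries as they are; the level is B3LYP-D3(BJ)/def2-SVP throughout, and the kind of energy is electronic; each barrier stands above the reactant at its lowest located minimum.

This step's barrier stands at 22.3 kcal/mol in the gas phase and at 25.0 kcal/mol in a conductor-like polarizable continuum model of toluene; that makes a shift of +2.7 kcal/mol.

Across the 95 steps counted in this class, the shifts centre on a median of +1.9 kcal/mol, with eight of ten inside +0.7 kcal/mol to +2.5 kcal/mol; this step is one of the counted; it lies above that span.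

If a further step of this class is in question, its barrier in the gas phase plus 1.9 kcal/mol stands for the one in the conductor-like model of toluene, plus or minus 1.2 kcal/mol (so far does the span reach from its median); the margin is on the shift alone, not on how true the continuum model is; at 1.2 kcal/mol the margin is over half of the median's 1.9 kcal/mol: the rule says which way the barrier shifts rather than how far.

This step's barrier by the rule is 22.3 kcal/mol plus 1.9 kcal/mol, which is 24.2 kcal/mol, while the conductor-like model of toluene gives 25.0 kcal/mol, so that 0.8 kcal/mol lies between the two, inside the margin; had nothing been added, 2.7 kcal/mol would lie between the two; a step past the span's end nearer the median may still be inside the margin, which goes by the longer side. This step's gas-phase barrier is better taken from ωB97M-V/def2-TZVP, which on the same geometries gives 34.4 kcal/mol.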